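Which atoms make up the ring in which the bonds change? Only the drawn reaction can answer that: `CC/[CH:6]=[CH:8]/[CH:9]=[CH2:5].Clc1ccccc1[CH:1]=[O:7]>>CC[C@H:6]1[CH:8]=[CH:9][CH2:5][C@H:1](c2ccccc2Cl)[O:7]1`. At the saddle point the reacting atoms form a ring of six atoms, C5, C9, C8, C6, O7 and C1, and the shape is exo. What has to happen inside that ring? C5, the methylene end of the diene, bonds to C1, the aldehyde carbon that carries the chlorophenyl ring. C6, the carbon that carries the ethyl group, bonds to O7. Two bonds form, C5-C1 and C6-O7. C1-O7 drops to a single bond, as do C5-C9 and C8-C6, and C9-C8 rises to a double bond.

As drawn, from left to right, this step is a hetero-Diels-Alder reaction of a diene with a heterodienophile.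

Before any energy is believed, what stands behind it? The saddle point and the minima on both sides were optimised at B3LYP-D3(BJ)/def2-SVP, and each further level named below is a single point on those structures. Here the level is B3LYP-D3(BJ)/def2-SVP in the gas phase, energies are told in electronic energy and a barrier is measured from the separated molecules, save where something else is named.

How high is the barrier, then, and where do the two sides of the reaction stand against each other? The optimisation level itself yields a 17.1 kcal/mol barrier above the separated molecules, in electronic energy at B3LYP-D3(BJ)/def2-SVP in the gas phase. Its counterpart for the whole step is a -25.6 kcal/mol reaction energy between the separate, relaxed molecules of the two sides, in electronic energy at B3LYP-D3(BJ)/def2-SVP in the gas phase.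

Does that barrier belong to the step, or to the level that produced it? Single points on the same structures are the test to ask for. The first of them brings a 25.7 kcal/mol barrier above the separated molecules, in electronic energy at B3LYP/6-31G(d)//B3LYP-D3(BJ)/def2-SVP in the gas phase. For the two sides it brings a -16.8 kcal/mol reaction energy between the separate, relaxed molecules of the two sides, in electronic energy at B3LYP/6-31G(d)//B3LYP-D3(BJ)/def2-SVP in the gas phase. What is the shift in the barrier? Set against B3LYP-D3(BJ)/def2-SVP, B3LYP/6-31G(d)//B3LYP-D3(BJ)/def2-SVP raises the barrier, counted from the separated molecules, by 8.6 kcal/mol; both barriers are in electronic energy in the gas phase.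

Three single points remain, one functional with three different basis sets, and each must be asked the same questions. The first of the three brings a 20.8 kcal/mol barrier above the separated molecules, in electronic energy at ωB97X-D/def2-SVP//B3LYP-D3(BJ)/def2-SVP in the gas phase. Next to it stands a -31.7 kcal/mol reaction energy between the separate, relaxed molecules of the two sides, in electronic energy at ωB97X-D/def2-SVP//B3LYP-D3(BJ)/def2-SVP in the gas phase. How large is the shift this time? Set against B3LYP-D3(BJ)/def2-SVP, ωB97X-D/def2-SVP//B3LYP-D3(BJ)/def2-SVP raises the barrier, counted from the separated molecules, by 3.7 kcal/mol; both barriers are in electronic energy in the gas phase.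

The second of the three brings a 22.4 kcal/mol barrier above the separated molecules, in electronic energy at ωB97X-D/6-311+G(d,p)//B3LYP-D3(BJ)/def2-SVP in the gas phase. Its figure for the two sides is a -26.5 kcal/mol reaction energy between the separate, relaxed molecules of the two sides, in electronic energy at ωB97X-D/6-311+G(d,p)//B3LYP-D3(BJ)/def2-SVP in the gas phase. And its shift? Set against B3LYP-D3(BJ)/def2-SVP, ωB97X-D/6-311+G(d,p)//B3LYP-D3(BJ)/def2-SVP raises the barrier, counted from the separated molecules, by 5.3 kcal/mol; both barriers are in electronic energy in the gas phase.

The last single point brings a 24.1 kcal/mol barrier above the separated molecules, in electronic energy at ωB97X-D/def2-TZVP//B3LYP-D3(BJ)/def2-SVP in the gas phase. The two sides stand at a -25.2 kcal/mol reaction energy between the separate, relaxed molecules of the two sides, in electronic energy at ωB97X-D/def2-TZVP//B3LYP-D3(BJ)/def2-SVP in the gas phase. One question is left, the shift of this barrier. Set against B3LYP-D3(BJ)/def2-SVP, ωB97X-D/def2-TZVP//B3LYP-D3(BJ)/def2-SVP raises the barrier, counted from the separated molecules, by 7.0 kcal/mol; both barriers are in electronic energy in the gas phase.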